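Start with the drawn reactant, `C[N:9](C)[C:3](=[O:6])[C:7](O)=[CH2:8]`. The nitrogen N9 carries two methyl groups and is bonded to the carbonyl carbon C3, whose oxygen is O6. C3 is joined to C7, which bears a hydroxyl group and is doubly bonded to the terminal methylene carbon C8. In the product, `C[N:9](C)[CH2:8][C:7](O)=[C:3]=[O:6]`, the dimethylamino group sits on C8, now a saturated methylene carbon, and C3 is left with two neighbours only, C7 and O6, each drawn with a double bond.

What has to happen can be read straight from the two drawings. N9-C3 breaks and N9-C8 forms. C7-C8 drops to a single bond, and C3-C7 rises to a double bond. The amino group walks from one end of the three-carbon chain to the other, and at the saddle point the reacting atoms form a ring of four atoms: N9, C3, C7 and C8.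

The saddle point and the minima on both sides of it were optimised at B3LYP-D3(BJ)/def2-SVP, and the other levels are single points on those geometries. How high is the climb for this migration? How much does the number move when the level is changed? What does the product cost relative to the amide?

A word on bookkeeping comes before any energy: barriers are counted from the minimum at the reactant end of the path; unless something else is named they are given in electronic energy, in the gas phase, at B3LYP-D3(BJ)/def2-SVP.

For the climb itself the calculation gives the following: on the geometries optimised at B3LYP-D3(BJ)/def2-SVP, the saddle point's and those of the minima on both sides, the barrier in electronic energy above the minimum at the reactant end of the path in the gas phase comes to 66.5 kcal/mol at B3LYP-D3(BJ)/def2-SVP, 67.1 kcal/mol at B3LYP/def2-SVP and 67.9 kcal/mol at M06-2X/def2-TZVP.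

Next the energy of the product against the starting amide. The geometry's own level gives a reaction energy in electronic energy between the minima at the two ends of the path at B3LYP-D3(BJ)/def2-SVP in the gas phase that comes to 39.9 kcal/mol. With the dispersion term left out, the calculation gives a reaction energy in electronic energy between the minima at the two ends of the path at B3LYP/def2-SVP//B3LYP-D3(BJ)/def2-SVP in the gas phase that comes to 39.4 kcal/mol. The third level gives a reaction energy in electronic energy between the minima at the two ends of the path at M06-2X/def2-TZVP//B3LYP-D3(BJ)/def2-SVP in the gas phase that comes to 37.3 kcal/mol.

Now the shifts in the barrier against the geometry's own level, in the same order. According to the calculation, at B3LYP-D3(BJ)/def2-SVP, in electronic energy, the D3(BJ) dispersion term moves the barrier, counted from the minimum at the reactant end of the path, by 0.6 kcal/mol, which counts as about the same. For the remaining level the calculation finds that going from B3LYP-D3(BJ)/def2-SVP to M06-2X/def2-TZVP//B3LYP-D3(BJ)/def2-SVP, in electronic energy in the gas phase, raises the barrier, counted from the minimum at the reactant end of the path, by 1.4 kcal/mol.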